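What happens in the step `CCC[S:8][O:7][CH2:6][C:2]#[C:5]CC>>CCC[S@@:8]([C:5](CC)=[C:2]=[CH2:6])=[O:7]`, and what barrier does it have?

The bond to be made is C5-S8, and the bond to be broken is C6-O7. As drawn, from left to right, this step is a [2,3]-sigmatropic rearrangement of a propargylic sulfenate to an allenyl sulfoxide.

The reactant is `CC[C:5]#[C:2][CH2:6][O:7][S:8]CCC`, an open chain with no ring in it. Its sulfur, S8, carries a propyl group and a single bond to O7. O7 is joined by a single bond to the methylene carbon C6, and C6 is bonded to C2, one end of the carbon-carbon triple bond. The other end of that triple bond, C5, bears an ethyl group. S8 and C5 are the two ends of the chain S8, O7, C6, C2, C5, and in the reactant they share no bond.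

The new bond C5-S8 joins these two ends, and C6-O7 is lost. Three further bonds change order as drawn: C2-C6 rises to a double bond, O7-S8 rises to a double bond, and C5-C2, a triple bond in the reactant, becomes a double bond. At the saddle point the reacting atoms form a ring of five atoms. The propyl group on S8, the ethyl group on C5 and the two hydrogens on C6 stay where they are.

The product is `[CH2:6]=[C:2]=[C:5](CC)[S@@:8](=[O:7])CCC`. Its sulfur now bears a double bond to oxygen and a bond to carbon, and it is drawn with one definite configuration. The new allene unit has C2 at its centre, the ethyl group on C5 and a methylene end at C6.

Electronic energies in the gas phase, barriers from the reactant at its lowest located minimum; both levels on geometries from B3LYP-D3(BJ)/def2-SVP. This step's barrier is 23.0 kcal/mol at B3LYP-D3(BJ)/def2-SVP and 24.0 kcal/mol at ωB97M-V/def2-TZVP: it moves by +1.0 kcal/mol. Of its class 66 steps are computed alike: for them that move has a median of +1.5 kcal/mol, and eight of ten lie between +0.2 kcal/mol and +2.8 kcal/mol: this step lies inside that span. In eight of ten or more of these steps the class's median, added to the barrier at B3LYP-D3(BJ)/def2-SVP, gave the barrier at ωB97M-V/def2-TZVP to within 1.3 kcal/mol: on a next step of the class computed alike allow for that much. For this step too the sum came within the allowance: 24.5 kcal/mol, 0.5 kcal/mol from its barrier at ωB97M-V/def2-TZVP; without the median added the miss is 1.0 kcal/mol; this step is one of the 66 steps counted.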